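A: Seeing the two structures, the forecaster thought of one question: which atom holds the aromatic carbon on each side. The step is `c1cncc(-c2ccc[c:3]([N+:6]#[C-:9])c2)c1>>c1cncc(-c2ccc[c:3]([C:9]#[N:6])c2)c1`. The step drawn here, read from left to right, is a rearrangement of an isocyanide to a nitrile.

B: What is bonded to what?

A: On the left the aromatic carbon C3 is bonded to N6, and N6 is triple-bonded to C9. N6 carries the formal plus charge and C9 the formal minus charge. On the right C3 is bonded to C9, and C9 is triple-bonded to N6, which is now the terminal atom and carries no formal charge. A pyridyl ring stands on the benzene ring on both sides, meta to C3. The two rings and the bond between them look the same in both drawings. So C3-C9 forms and C3-N6 breaks.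

B: How did the forecaster picture the move?

A: The forecaster pictured C3 passing from N6 to C9 across the triple bond. It reasoned that C3 would be bridged between N6 and C9 on the way. To the forecaster, both bonds would then be partly present at the transition state.

B: And the two lengths there?

A: It expected C3-C9 to come out slightly longer than C3-N6 because the aryl carbon should still be more attached to nitrogen than to carbon.

B: What should the pyridyl ring do?

A: The forecaster judged the pyridyl ring a spectator. It reasoned that a ring meta to C3 could not donate strongly into that position. It concluded that this molecule should behave much like a simple aryl isocyanide.

B: And the height of the climb?

A: The forecaster argued that the step would have to bend the linear carbon-nitrogen-carbon unit severely. It reasoned that a strong carbon-nitrogen bond would have to be partly broken as well.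

B: Where along the path would the transition state fall?

A: The forecaster reasoned that a much more stable product would put the transition state early.

B: Now the calculation. What kind of path is it?

A: The path runs in one stage. The mode along the path carries a single imaginary frequency of 397i cm-1.

B: Take the bond that breaks.

A: The calculation opens with a C3-N6 distance of 1.38 Å at the reactant end of the path. Next comes a C3-N6 distance of 1.78 Å at the transition state; the forecast of 1.80 Å for C3-N6 is 0.02 Å longer than the calculated value and counts as a hit.

B: And the bond being made?

A: The optimised geometry has a C3-C9 distance of 1.64 Å; the forecast of 1.90 Å for C3-C9 is 0.26 Å longer than the calculated value. The guess that C3-C9 would be longer than C3-N6 at the transition state does not hold: it is the shorter of the two. The path finishes with a C3-C9 distance of 1.44 Å at the product end of the path.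

B: Which motion carries the mode?

A: Of the stretching of the two forming and breaking bonds in the imaginary mode, C3-N6 makes up 80%.

B: On to the energy. How is it counted?

A: Barriers are counted from the reactant at its lowest located minimum; unless something else is named they are given in free energy (low modes after Grimme, 1 atm), in the gas phase, at B3LYP-D3(BJ)/def2-TZVP//B3LYP-D3(BJ)/def2-SVP. Between the two sides the calculation has a -20.4 kcal/mol reaction energy in free energy (low modes after Grimme, 1 atm) between the separate, relaxed molecules of the two sides at B3LYP-D3(BJ)/def2-TZVP//B3LYP-D3(BJ)/def2-SVP in the gas phase. To get across, the molecule has to pass a barrier in free energy (low modes after Grimme, 1 atm) above the reactant at its lowest located minimum at B3LYP-D3(BJ)/def2-TZVP//B3LYP-D3(BJ)/def2-SVP in the gas phase that comes to 37.9 kcal/mol. The blind forecast of 38.0 kcal/mol for the barrier in free energy (low modes after Grimme, 1 atm) above the reactant at its lowest located minimum at B3LYP-D3(BJ)/def2-TZVP//B3LYP-D3(BJ)/def2-SVP in the gas phase lies 0.1 kcal/mol over the calculated value and counts as a hit.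

B: What do the charges and bond orders add?

A: Bond orders are Wiberg bond orders in the IAO basis and charges are IAO charges, at B3LYP-D3(BJ)/def2-SVP. For the nitrogen the pair is N6 with a charge of -0.10 e at the reactant end of the path and N6 with a charge of -0.17 e at the transition state. For the ring carbon the pair is C3 with a charge of 0.09 e at the reactant end of the path and C3 with a charge of 0.10 e at the transition state. For the carbon of the isocyano group the pair is C9 with a charge of -0.07 e at the reactant end of the path and C9 with a charge of -0.06 e at the transition state.

B: How far have the two bonds come?

A: The calculation assigns C3-C9 with a bond order of 0.68 and C3-N6 with a bond order of 0.45. C3-C9 has covered 62% of the way to its product bond order, and C3-N6 has covered 59% of the way to its product bond order. The two forming and breaking bonds have made 60% of their change in bond order on average, with a synchronicity of 0.98 at the transition state.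

B: And the look of the transition state?

A: The blind forecast that the transition state would be early does not hold: this is a late transition state.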